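`C/[CH:5]=[CH:4]\Cl.N#Cc1ccc([C:1](=[O:8])[O:2][OH:7])cc1>>C[C@H:5]1[C@@H:4](Cl)[O:7]1.N#Cc1ccc([C:1]([OH:8])=[O:2])cc1`

`C/[CH:5]=[CH:4]\OC(F)(F)F.N#Cc1ccc([C:1](=[O:8])[O:2][OH:7])cc1>>C[C@@H:5]1[C@H:4](OC(F)(F)F)[O:7]1.N#Cc1ccc([C:1]([OH:8])=[O:2])cc1`

The two reactions drawn here belong to one class: read from left to right, each is an epoxidation of an alkene by a peracid (the Prilezhaev reaction).

The one change is on C4: the chloro member has a chlorine atom there, and the trifluoromethoxy member has a trifluoromethoxy group, bound to C4 through its own oxygen. C4 is one of the two alkene carbons and forms a new bond in the reaction. The changed group stands directly on an atom that gains a bond.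

Everything else is common to both members. The alkene is a three-carbon chain with its double bond between C4 and C5, and C5 carries a methyl group. The oxidant is a peracid: a benzene ring with a cyano group at one position and the peracid group at the position opposite. In that group the carbonyl carbon C1 holds the carbonyl oxygen O8 and a chain of O2, O7 and H7.

Oxygen O7 goes over to the alkene: C5-O7 and C4-O7 form, and O7-O2 breaks. H7 goes to the carbonyl oxygen: O7-H7 breaks and H7-O8 forms. In the same step C5-C4 drops to a single bond, O2-C1 rises to a double bond, and C1-O8 drops to a single bond.

One product is an epoxide, a three-membered ring of two carbons and one oxygen. Its ring atoms are C4, C5 and O7, with the methyl group on C5 and the chloro or trifluoromethoxy group on C4. The other product, in both members, is the carboxylic acid of the same cyano-bearing ring, with the former H7 on O8 and O2 now the carbonyl oxygen.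

No structure is optimised anew for either level: the geometries are those of B3LYP-D3(BJ)/def2-SVP; the kind of energy and the medium stay the same throughout: electronic energy, in the gas phase; a gap is called only where it is larger than 1.0 kcal/mol; the zero of both barriers is the separated molecules.

At M06-2X/def2-TZVP the calculation gives 27.7 kcal/mol for the chloro member and 26.2 kcal/mol for the trifluoromethoxy member; the trifluoromethoxy member's is the lower by 1.5 kcal/mol.

For the chloro member the barrier at ωB97M-V/def2-TZVP is 23.7 kcal/mol, for the trifluoromethoxy member it is 21.8 kcal/mol; the trifluoromethoxy member's is the lower by 1.9 kcal/mol.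

The change from M06-2X/def2-TZVP to ωB97M-V/def2-TZVP moves the chloro member's barrier by -4.0 kcal/mol and the trifluoromethoxy member's by -4.4 kcal/mol; the gap between the two, counted as the trifluoromethoxy member's barrier less the chloro member's, changes from -1.5 kcal/mol to -1.9 kcal/mol, by 0.4 kcal/mol.

With 570 pairs of 412 reactions of this class counted, a gap moves by 0.2 kcal/mol in the median where a barrier moves by 4.1 kcal/mol (sizes alone), and by 0.5 kcal/mol or less in eight pairs of ten; the order that is called at M06-2X/def2-TZVP, in 443 pairs, stands at ωB97M-V/def2-TZVP in 422, is turned round in none and is too close to call in 21; this pair is among those counted.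

If a further pair of this class is in question, carry the gap over from M06-2X/def2-TZVP to ωB97M-V/def2-TZVP unchanged and allow 0.5 kcal/mol, which covers eight cases of ten; a barrier by itself moves by 4.1 kcal/mol in the median, at least twice as far as a gap (0.2 kcal/mol); none of these numbers says how accurate either level is.

For this pair the gap's move is 0.4 kcal/mol: within the 0.5 kcal/mol that covers eight cases of ten; the pair's order holds: the trifluoromethoxy member has the lower barrier at M06-2X/def2-TZVP and at ωB97M-V/def2-TZVP.

How often such an estimate holds was counted on some computed cases of the class; for further cases it may hold less often.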